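`COC[C:8](COC)=[S+:7][O-:3].C[C:9]#[CH:1]`

Ring to keep in view: five atoms, with C8, S7 and O3 from one molecule and C9 and C1 from the other. The step as drawn: `COC[C:8](COC)=[S+:7][O-:3].C[C:9]#[CH:1]>>COC[C:8]1(COC)[S:7][O:3][C:9](C)=[CH:1]1`. As drawn, from left to right, this step is a 1,3-dipolar cycloaddition of a sulfine (a thiocarbonyl oxide) to an alkyne. Left side first. In the sulfine, C8 is doubly bonded to S7, S7 carries a formal positive charge, and O3, singly bonded to S7, carries a formal negative charge. The reacting ends of this unit are C8 and O3. Two methoxymethyl groups sit on C8. The alkyne is a terminal one with two different ends: C1 bears a hydrogen, C9 bears a methyl group, and C1-C9 is the triple bond. The right side is a single neutral molecule with no formal charges anywhere. Two bonds form. C8-C1 is a new bond, joining the carbon end of the sulfine to the hydrogen-bearing alkyne carbon. O3-C9 is a new bond, joining the oxygen end to the methyl-bearing alkyne carbon. The drawing thus has one of the two possible orientations of the alkyne. C8-S7 drops to a single bond. C1-C9 is drawn as a double bond in the product, inside the ring. C8 is now a ring carbon with four single bonds, and its two methoxymethyl groups make it a quaternary centre. Everything here is at B3LYP-D3(BJ)/def2-SVP in the gas phase, the geometries and harmonic frequencies too; each reaction energy is the difference between the separate, relaxed molecules of the two sides: what the product side has, less what the reactant side has; throughout this class two molecules become one; free energies are for ideal gases at 298.15 K, each species at 1 atm. In electronic energy the reaction energy is -66.3 kcal/mol, in free energy -49.2 kcal/mol: this step's correction comes to +17.1 kcal/mol. +13.9 kcal/mol is the entropy term by itself: two freely moving molecules have become one, which trades translation and rotation for vibration; the remaining +3.2 kcal/mol of the correction comes from zero-point energy and thermal enthalpy. Over all 22,021 computed steps in which two molecules become one, whatever their class, none larger than 28 non-hydrogen atoms, +18.1 kcal/mol is the median correction, and from +16.1 kcal/mol to +19.7 kcal/mol lie four in five; for a step whose class is not counted, that gives: electronic reaction energy plus 18.1 kcal/mol, margin 2.0 kcal/mol. That margin comes from the classes counted, most of them cycloadditions, and does not hold for every class: many steps that join two molecules add only about 15 kcal/mol. Counting this class alone, 679 steps give a median correction of +17.8 kcal/mol, four in five between +16.3 kcal/mol and +19.2 kcal/mol; this step lies inside that range. To estimate the reaction energy in free energy of a further step of this class, add 17.8 kcal/mol to its electronic reaction energy and allow 1.5 kcal/mol, as far as that range reaches from the median; a margin here is on the correction alone, not on the reaction energy's own accuracy. For this step the count of molecules alone leads to -48.2 kcal/mol, the calculation to -49.2 kcal/mol: a gap of 1.0 kcal/mol, inside the count's margin of 2.0 kcal/mol. The class's rule on this step: -66.3 kcal/mol plus 17.8 kcal/mol gives -48.5 kcal/mol, 0.7 kcal/mol from the computed -49.2 kcal/mol, inside the class's margin of 1.5 kcal/mol; of the two the class's rule lands nearer. Oxidised sulfur needs a larger basis than def2-SVP. B3LYP-D3(BJ)/def2-SVP puts this step's electronic reaction energy too low: on the same geometries ωB97M-V/def2-TZVP gives -55.7 kcal/mol.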